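Two bonds have to be made in `CC(=O)[CH:8]=[N+:6]=[N-:2].c1coc([C:3]#[CH:1])n1>>CC(=O)[C@@H:8]1[N:6]=[N:2][C:3](c2ncco2)=[CH:1]1`: C8-C1 and N2-C3. What has to give way for them? No atom parts from a neighbour as drawn, and nothing breaks outright. C8-N6 drops to a single bond. C1-C3 is a triple bond in the alkyne partner and a double bond in the product. The atoms C8, N6, N2, C3 and C1 end up in a ring of five atoms, and the same five form a ring at the transition state of every member.

That much the drawing settles, and a sceptic should ask what it leaves open. How high is the climb for each member? Where on the path does the saddle point stand? Does any other quantity change from member to member along with the barrier?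

Every member has the same partner, `CC(=O)[CH:8]=[N+:6]=[N-:2]`, and only the group on C3 varies. That group sits directly on a reacting atom: C3 is the atom that takes up N2, and its neighbour C1, the alkyne end with the hydrogen, is the atom that takes up C8. In `C#Cc1ncco1` the group is oxazol-2-yl, a ring of five atoms bound through the carbon between its oxygen and its nitrogen. In `C#CC(F)F` it is difluoromethyl. In `C#CC(OC)OC` it is dimethoxymethyl, and in `C#CC1OCCO1` it is 1,3-dioxolan-2-yl.

What do the four have in common as drawn? In each, the carbon bound to C3 carries two atoms other than carbon and hydrogen. The dimethoxymethyl and 1,3-dioxolan-2-yl groups form a pair: two oxygens on that carbon, in open chains in the one and tied into a ring in the other. The difluoromethyl group has two fluorines there. The oxazol-2-yl group stands apart, with that carbon in a ring and bearing no hydrogen. Does this grouping by drawing carry over into the energies? Only numbers can say.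

One convention covers them: unless something else is named, an energy here is an electronic energy at ωB97M-V/def2-TZVP on geometries from B3LYP-D3(BJ)/def2-SVP in the gas phase and a barrier is counted from the complex of the two partners. For the oxazol-2-yl and difluoromethyl partners, the barrier in electronic energy above the complex of the two partners at ωB97M-V/def2-TZVP//B3LYP-D3(BJ)/def2-SVP in the gas phase for the difluoromethyl member, 19.4 kcal/mol, is lower than that for the oxazol-2-yl member, 23.0 kcal/mol. Turning to the pair with two oxygens on the carbon bound to C3, the barrier in electronic energy above the complex of the two partners at ωB97M-V/def2-TZVP//B3LYP-D3(BJ)/def2-SVP in the gas phase for the dimethoxymethyl member, 22.3 kcal/mol, and that for the 1,3-dioxolan-2-yl member, 21.8 kcal/mol, are about the same. Across all four partners the calculation finds a range of 3.6 kcal/mol between the lowest and the highest value of the barrier in electronic energy above the complex of the two partners at ωB97M-V/def2-TZVP//B3LYP-D3(BJ)/def2-SVP in the gas phase in the series.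

A barrier by itself leaves open what the structures look like at the saddle point. Bond orders are Wiberg bond orders in the IAO basis and charges are IAO charges, at B3LYP-D3(BJ)/def2-SVP. Where on the path does that point stand? The transition state is early in all four members.

Which distances have to be looked at? There are two, one for each new bond. For C8-C1 the optimised structures have C8-C1 at 2.15 Å at the transition state of the oxazol-2-yl member and C8-C1 at 2.18 Å at the transition state of the difluoromethyl member. The two partners with oxygens on that carbon have C8-C1 at 2.19 Å at the transition state of the dimethoxymethyl member and C8-C1 at 2.20 Å at the transition state of the 1,3-dioxolan-2-yl member. The other new bond, N2-C3, closes at the atom that carries the varied group. In the optimised structures, in rising order of the length of N2-C3 at the transition state: the 1,3-dioxolan-2-yl member, 2.25 Å, and the dimethoxymethyl member, 2.25 Å, about the same; the difluoromethyl member, 2.29 Å; the oxazol-2-yl member, 2.36 Å. Does the N2-C3 distance go along with the barrier here?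

Among the four members, in two of the four pairs that differ in both, the lower barrier in electronic energy above the complex of the two partners at ωB97M-V/def2-TZVP//B3LYP-D3(BJ)/def2-SVP in the gas phase goes with the shorter N2-C3 distance at the transition state, in the other two with the longer: the two do not go one way together.

Now the charge on C1, the alkyne end that takes up C8. In the calculation, in rising order of the charge on C1 at the transition state: the 1,3-dioxolan-2-yl member, -0.22 e, and the dimethoxymethyl member, -0.22 e, about the same; the difluoromethyl member, -0.19 e, and the oxazol-2-yl member, -0.19 e, about the same. Does the charge on C1 go along with the barrier here?

Among the four members, in two of the three pairs that differ in both, the lower barrier in electronic energy above the complex of the two partners at ωB97M-V/def2-TZVP//B3LYP-D3(BJ)/def2-SVP in the gas phase goes with the less negative charge on C1 at the transition state, in the other one with the more negative: the two do not go one way together; in one further pair the barrier differs though that charge does not.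

One quantity is left to examine, the reaction energy. Computed for the whole step, in rising order of the reaction energy in electronic energy between the minima at the two ends of the path at ωB97M-V/def2-TZVP//B3LYP-D3(BJ)/def2-SVP in the gas phase: the difluoromethyl member, -47.8 kcal/mol; the 1,3-dioxolan-2-yl member, -46.2 kcal/mol; the oxazol-2-yl member, -44.9 kcal/mol; the dimethoxymethyl member, -43.7 kcal/mol. Does the reaction energy go along with the barrier here?

Among the four members, in every pair that differs in both, the lower barrier in electronic energy above the complex of the two partners at ωB97M-V/def2-TZVP//B3LYP-D3(BJ)/def2-SVP in the gas phase goes with the lower reaction energy between the minima at the two ends of the path.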